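`[BH3-:1][NH3+:3].COC[C:8](c1ccc(F)cc1)=[O:5]>>[BH2:1][NH2:3].COC[C@@H:8](c1ccc(F)cc1)[OH:5]`

`[BH3-:1][NH3+:3].COC[C:8](c1ccc(C#N)cc1)=[O:5]>>[BH2:1][NH2:3].COC[C@H:8](c1ccc(C#N)cc1)[OH:5]`

Taken from left to right as drawn, the one reaction is a transfer of two hydrogens from an amine borane to a carbonyl group and so is the other.

Both reactions share one molecule on the left-hand side, the amine borane, with a formal negative charge on B1 and a formal positive charge on N3, and one molecule on the right-hand side, the aminoborane, in which those two formal charges are gone. In the 4-fluorophenyl member and in the 4-cyanophenyl member alike, the other molecule on the left-hand side is a ketone: C8 carries the double bond to O5, a methoxymethyl group and a substituted phenyl ring. On the right-hand side that molecule has become a secondary alcohol. There O5 carries the former H3 and C8 carries the former H1, so H3-O5 and H1-C8 are the two new bonds. H3-N3 and B1-H1 are the two bonds that are gone, and C8-O5 drops to a single bond. C8 now bears four different groups.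

The one group that is changed is the aryl group on C8: 4-fluorophenyl in the one member, 4-cyanophenyl in the other. It sits directly on C8, an atom whose bonds change, on both sides of each reaction. Within that group the change itself lies further off: the ring position para to C8 bears a fluorine atom in the 4-fluorophenyl member and a cyano group in the 4-cyanophenyl member.

Lower means further towards the negative; at 1.0 kcal/mol or less apart, two reaction energies are too close to call; the reaction energies compared are electronic ones, for the gas phase; the four numbers rest on the structures optimised at B3LYP-D3(BJ)/def2-SVP; either member's reaction energy is a difference between the separate, relaxed molecules of the two sides: right-hand side less left-hand side.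

At M06-2X/def2-TZVP, -23.0 kcal/mol is computed as the reaction energy of the 4-fluorophenyl member, -25.2 kcal/mol as that of the 4-cyanophenyl member: the 4-cyanophenyl member is lower in reaction energy by 2.2 kcal/mol.

The reaction energies at ωB97M-V/def2-TZVP are -20.8 kcal/mol (the 4-fluorophenyl member) and -23.1 kcal/mol (the 4-cyanophenyl member): the 4-cyanophenyl member is lower in reaction energy by 2.3 kcal/mol.

Subtracting the 4-fluorophenyl member's reaction energy from the 4-cyanophenyl member's gives the energy of a formal exchange: the 4-cyanophenyl member's reaction forwards, the 4-fluorophenyl member's backwards.

Putting ωB97M-V/def2-TZVP in place of M06-2X/def2-TZVP shifts the 4-fluorophenyl member's reaction energy by +2.2 kcal/mol and the 4-cyanophenyl member's by +2.1 kcal/mol: the difference goes from -2.2 kcal/mol to -2.3 kcal/mol, a change of 0.1 kcal/mol.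

For this class the count runs over 271 pairs, which draw on 249 reactions: the median sizes are 2.3 kcal/mol for the shift of a reaction energy and 0.1 kcal/mol for the change of a difference; in eight pairs out of ten the change stays at 0.3 kcal/mol or less; of 196 pairs with a lower member at M06-2X/def2-TZVP, that member is still the lower at ωB97M-V/def2-TZVP in 191, the other one in none, and the call is too close in 5; this pair is part of that count.

Given a further pair from this class, estimate the difference at ωB97M-V/def2-TZVP by the one at M06-2X/def2-TZVP; eight times out of ten the two lie within 0.3 kcal/mol; the lower member stays the lower in 191 of 196 pairs that can be ranked; for a single reaction energy the median shift is 2.3 kcal/mol, two times the difference's 0.1 kcal/mol or more; what is measured is the change of level, not the error of either level.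

Held against that rule, this pair's difference changes by 0.1 kcal/mol, within the rule's 0.3 kcal/mol; at M06-2X/def2-TZVP as at ωB97M-V/def2-TZVP, the lower reaction energy belongs to the 4-cyanophenyl member.

How often such an estimate holds was counted on some computed cases of the class; for further cases it may hold less often.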